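Look at the ring of five reacting atoms in `C[N:2]=[N+:8]=[N-:5].CC(=O)OCC[C:4]#[CH:9]>>CC(=O)OCC[c:4]1[n:5][n:8][n:2](C)[cH:9]1`: N2, N8, N5, C4 and C9. N2 carries the methyl group, C9 the hydrogen of the alkyne end, and C4 the chain with the ester group. The two bonds that form are N2-C9 and N5-C4. The step drawn here, read from left to right, is a 1,3-dipolar cycloaddition of an azide to an alkyne.

How high is the barrier of this step? And when you quote it, which number do you mean? From which starting point do you count it? All of them concern one and the same saddle point, and we stay on it throughout.

Start with the convention: energies are given in electronic energy at ωB97M-V/def2-TZVP//B3LYP-D3(BJ)/def2-SVP in the gas phase and a barrier is counted from the separated molecules, unless something else is named. Here the calculation gives a 19.0 kcal/mol barrier above the separated molecules, in electronic energy at ωB97M-V/def2-TZVP//B3LYP-D3(BJ)/def2-SVP in the gas phase.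

What comes beside the bare electronic energy? First the zero-point energy, with a 20.2 kcal/mol barrier above the separated molecules, in electronic energy with zero-point energy at ωB97M-V/def2-TZVP//B3LYP-D3(BJ)/def2-SVP in the gas phase. Then the enthalpy, with a 19.4 kcal/mol barrier above the separated molecules, in enthalpy at ωB97M-V/def2-TZVP//B3LYP-D3(BJ)/def2-SVP in the gas phase. The free energy of activation is the gap in Gibbs free energy between the saddle point and the starting state, and it is the quantity that enters a rate expression. For this saddle point the calculation has a 33.5 kcal/mol barrier above the separated molecules, in free energy (harmonic, 1 atm) at ωB97M-V/def2-TZVP//B3LYP-D3(BJ)/def2-SVP in the gas phase. And the low modes? You then read a 33.7 kcal/mol barrier above the separated molecules, in free energy (low modes after Grimme, 1 atm) at ωB97M-V/def2-TZVP//B3LYP-D3(BJ)/def2-SVP in the gas phase. Which standard state do you take? The harmonic treatment offers a 31.6 kcal/mol barrier above the separated molecules, in free energy (harmonic, 1 M) at ωB97M-V/def2-TZVP//B3LYP-D3(BJ)/def2-SVP in the gas phase. The low-mode treatment offers a 31.8 kcal/mol barrier above the separated molecules, in free energy (low modes after Grimme, 1 M) at ωB97M-V/def2-TZVP//B3LYP-D3(BJ)/def2-SVP in the gas phase.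

Up to here every count has begun at the separated molecules. Where else can you begin? The two partners can first form a complex, and that minimum stands at the reactant end of the path. Count from that complex and the calculation reports a 24.2 kcal/mol barrier above the complex of the two partners, in electronic energy at ωB97M-V/def2-TZVP//B3LYP-D3(BJ)/def2-SVP in the gas phase. Turn to the free energy and you find a 27.1 kcal/mol barrier above the complex of the two partners, in free energy (harmonic, 1 atm) at ωB97M-V/def2-TZVP//B3LYP-D3(BJ)/def2-SVP in the gas phase. How far apart do the two zeros lie? Counted from the complex of the two partners the barrier in electronic energy at B3LYP-D3(BJ)/def2-SVP in the gas phase is 8.3 kcal/mol higher than counted from the separated molecules. The depth of the complex is no sharp number here: in a double-zeta basis close partners borrow each other's basis functions, and that lowers both the complex and the transition state by a few kcal/mol against the separated molecules.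

Where does the step lead? It leads to `CC(=O)OCC[c:4]1[cH:9][n:2](C)[n:8][n:5]1`, with N2, N8, N5, C4 and C9 in one ring. The step has a reaction energy of -67.0 kcal/mol between the minima at the two ends of the path, in electronic energy at B3LYP-D3(BJ)/def2-SVP in the gas phase. The path has a reaction energy of -69.8 kcal/mol between the minima at the two ends of the path, in electronic energy at ωB97M-V/def2-TZVP//B3LYP-D3(BJ)/def2-SVP in the gas phase.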